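Read from the drawing `CS/[CH:5]=[CH:7]/[C:8](C)=[CH2:6].N#C[C:3]#[CH:2]>>CS[C@H:5]1[CH:7]=[C:8](C)[CH2:6][C:3](C#N)=[CH:2]1`, the groups on the reacting atoms come first. C5 carries a methylthio group and one hydrogen, and it stands at one end of a chain of four carbons, C5, C7, C8 and C6. C6, at the other end of that chain, is a methylene end. Next to C6 stands C8, which bears a methyl group; next to C5 stands C7, which bears one hydrogen. The diene has its two double bonds drawn between C5 and C7 and between C8 and C6. The second molecule is an alkyne whose triple bond joins C3 and C2: C3 bears a cyano group and C2 bears a hydrogen. Between the two molecules, C6-C3 forms and C5-C2 forms. Within the diene, C6-C8 and C7-C5 each drop to a single bond, and C8-C7 rises to a double bond. In the alkyne, C3-C2 drops to a double bond. The product contains a new ring of six carbon atoms. In it, C5 is a stereocentre with the methylthio group and a hydrogen, C6 is a methylene, and C3 and C2 are alkene carbons bearing the cyano group and a hydrogen.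
36 reactions that we have computed ourselves make up a card (a summary in numbers, counted over reactions of one class) of this reaction's class: each is, as drawn, a Diels-Alder reaction with an alkyne as the dienophile; they all pair cyanoacetylene or dicyanoacetylene with a cyclopentadiene or a furan that bears one group, or with a 1,3-butadiene that bears one or two groups; each holds 10 to 11 non-hydrogen atoms in all. The setting: electronic energy, ωB97M-V/def2-TZVP//B3LYP-D3(BJ)/def2-SVP, the gas phase; a barrier is measured from the separated molecules. From 15.7 kcal/mol to 22.2 kcal/mol run the middle eight tenths of the card's barriers; the median of all is 17.5 kcal/mol. With each member left out in turn, the median of the others misses its barrier by 2.0 kcal/mol on the mean and comes within two kcal/mol for 64% of them. For this reaction, left out of the count, the card says 17.4 kcal/mol. This reaction's calculated barrier is 18.5 kcal/mol. The range of eight in ten of the card's barriers has this one inside it. The estimate stands 1.1 kcal/mol too low, which is smaller than the 2.0 kcal/mol that the card errs by on the mean. Of the two forming bonds the card counts, in each reaction, the shorter and the longer; at the saddle point, the shorter forming bond (C5-C2 here) measures 1.97 Å to 2.21 Å in eight of ten of the card's reactions, 2.07 Å by the card's estimate and 2.20 Å in the calculation; the longer forming bond (C6-C3 here) measures 2.37 Å to 2.76 Å in eight of ten of the card's reactions, 2.52 Å by the card's estimate and 2.31 Å in the calculation.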